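The alkyne `[CH:5]#[C:4]c1ccoc1` carries a furan ring on its internal carbon C4 and a hydrogen on its terminal carbon C5. Its partner is either the trimethylsilyl azide `C[Si](C)(C)[N:7]=[N+:9]=[N-:8]` or the cyanomethyl azide `N#CC[N:7]=[N+:9]=[N-:8]`, and the two differ in the group on N7. For the trimethylsilyl member the reaction is drawn as `C[Si](C)(C)[N:7]=[N+:9]=[N-:8].c1cc([C:4]#[CH:5])co1>>C[Si](C)(C)[n:7]1[n:9][n:8][cH:5][c:4]1-c1ccoc1`, and the cyanomethyl member carries the same labels. N7 is an atom that gains a bond: N7-C4 forms, N8-C5 forms in the same step, and N7, N9, N8, C5 and C4 close a ring of five atoms. In the trimethylsilyl group silicon sits directly on N7, while in the cyanomethyl group a methylene stands between N7 and the cyano group.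

The forecaster reasoned that the cyano group would pull density through the methylene and make the azide a better electron acceptor. The forecaster argued that the slender cyanomethyl group would stay clear of the furan ring at C4. From the trimethylsilyl group the opposite was expected on both counts. Silicon should push density toward nitrogen and weaken the acceptor interaction with the alkyne. The silyl methyls should also press against the furan ring where N7 approaches C4. Both effects were expected to point the same way, so the forecaster concluded that the cyanomethyl azide would have the lower barrier by some margin.

The level is ωB97M-V/def2-TZVP//B3LYP-D3(BJ)/def2-SVP in the gas phase, the energies are given in electronic energy and a barrier is counted from the separated molecules, unless something else is named. The blind forecast that the cyanomethyl member would have the lower barrier holds: the barrier in electronic energy above the separated molecules at ωB97M-V/def2-TZVP//B3LYP-D3(BJ)/def2-SVP in the gas phase for the cyanomethyl member, 18.0 kcal/mol, is lower than that for the trimethylsilyl member, 21.8 kcal/mol. As for the size of the gap, the blind forecast of 2.5 kcal/mol for the gap by which the cyanomethyl member would lie below the other, both barriers taken in electronic energy above the separated molecules at ωB97M-V/def2-TZVP//B3LYP-D3(BJ)/def2-SVP in the gas phase, came out 1.3 kcal/mol too small, which counts as a hit. Stated from the trimethylsilyl side, the barrier in electronic energy above the separated molecules at ωB97M-V/def2-TZVP//B3LYP-D3(BJ)/def2-SVP in the gas phase of the trimethylsilyl member lies 3.8 kcal/mol above that of the cyanomethyl member. For the same pair, the barrier in electronic energy above the separated molecules at B3LYP-D3(BJ)/def2-SVP in the gas phase for the cyanomethyl member, 12.2 kcal/mol, is lower than that for the trimethylsilyl member, 16.0 kcal/mol.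

The group stands on N7, and N7-C4 is the new bond at that atom. The new bond at the other end of the azide is N8-C5. For the question of how far each bond has come, the bond orders are of Wiberg's kind, in the IAO basis, at B3LYP-D3(BJ)/def2-SVP. The transition state is early in both members. Beside that, the two members are about the same in the N7-C4 distance, the share of its change in bond order that N7-C4 has made and the share of its change in bond order that N8-C5 has made, all at the transition state. Inside each saddle point the two forming bonds can be set side by side: N7-C4 at the transition state of the cyanomethyl member, 2.25 Å, is longer than N8-C5, 2.13 Å, and N7-C4 at the transition state of the trimethylsilyl member, 2.23 Å, is longer than N8-C5, 2.06 Å. Between the two members the distance to compare is N8-C5: N8-C5 at the transition state of the cyanomethyl member, 2.13 Å, is longer than that bond at the transition state of the trimethylsilyl member, 2.06 Å. At the end of the step stand the products `C[Si](C)(C)n1nncc1-c1ccoc1` and `N#CCn1nncc1-c1ccoc1`, and the reaction energy in electronic energy between the separate, relaxed molecules of the two sides at ωB97M-V/def2-TZVP//B3LYP-D3(BJ)/def2-SVP in the gas phase for the trimethylsilyl member, -66.0 kcal/mol, is higher than that for the cyanomethyl member, -73.8 kcal/mol.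

How does the barrier go with the N8-C5 distance at the transition state? In this pair the lower barrier in electronic energy above the separated molecules at ωB97M-V/def2-TZVP//B3LYP-D3(BJ)/def2-SVP in the gas phase goes with the longer N8-C5 distance at the transition state.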